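Here is my step: `CCC[CH2:8][C:2][O:9]C>>CCC/[CH:8]=[CH:2]\[O:9]C`. H8-C2 has to form and H8-C8 has to break. C8 carries the propyl chain and two hydrogens, and H8 is one of them. C2 stands between C8 and O9 and carries no hydrogen as drawn. O9 carries the methyl group. So H8 has to go from C8 to its neighbour C2. C8-C2 rises to a double bond.

As drawn, from left to right, this step is a 1,2-shift of hydrogen in a singlet carbene.

I have one saddle point and several ways to quote its height. I put my questions down now. How high is it in bare electronic energy? Which way does each added term move it? Does the standard state change it? Where does the step end up? I take them in turn.

I need a convention before any energy. What follows is electronic energy at ωB97M-V/def2-TZVP on geometries from B3LYP-D3(BJ)/def2-SVP in the gas phase wherever nothing else is named, with each barrier counted from the reactant at its lowest located minimum.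

The saddle point stands at a barrier of 21.5 kcal/mol in electronic energy above the reactant at its lowest located minimum at ωB97M-V/def2-TZVP//B3LYP-D3(BJ)/def2-SVP in the gas phase. That is my anchor.

I bring in zero-point energy now. With it, I write down a barrier of 19.2 kcal/mol in electronic energy with zero-point energy above the reactant at its lowest located minimum at ωB97M-V/def2-TZVP//B3LYP-D3(BJ)/def2-SVP in the gas phase. Going from electronic energy to electronic energy with zero-point energy at B3LYP-D3(BJ)/def2-SVP in the gas phase lowers the barrier, counted from the reactant at its lowest located minimum, by 2.3 kcal/mol.

Enthalpy is the next term. The enthalpy of activation is the heat content of the saddle point minus that of the reactant, with zero-point and thermal energy counted in both. For this step I write down a barrier of 19.1 kcal/mol in enthalpy above the reactant at its lowest located minimum at ωB97M-V/def2-TZVP//B3LYP-D3(BJ)/def2-SVP in the gas phase.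

On to free energy. I take a barrier of 19.1 kcal/mol in free energy (harmonic, 1 atm) above the reactant at its lowest located minimum at ωB97M-V/def2-TZVP//B3LYP-D3(BJ)/def2-SVP in the gas phase. I keep that kind of energy and change one thing, the treatment of low modes. Now I have a barrier of 19.3 kcal/mol in free energy (low modes after Grimme, 1 atm) above the reactant at its lowest located minimum at ωB97M-V/def2-TZVP//B3LYP-D3(BJ)/def2-SVP in the gas phase.

The standard state comes next. With the harmonic treatment I reach a barrier of 19.1 kcal/mol in free energy (harmonic, 1 M) above the reactant at its lowest located minimum at ωB97M-V/def2-TZVP//B3LYP-D3(BJ)/def2-SVP in the gas phase. With the low modes treated the other way I reach a barrier of 19.3 kcal/mol in free energy (low modes after Grimme, 1 M) above the reactant at its lowest located minimum at ωB97M-V/def2-TZVP//B3LYP-D3(BJ)/def2-SVP in the gas phase.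

Now I turn to the other end of the path. The step ends in a reaction energy in electronic energy between the minima at the two ends of the path at ωB97M-V/def2-TZVP//B3LYP-D3(BJ)/def2-SVP in the gas phase that comes to -38.7 kcal/mol. I also note a reaction energy in electronic energy between the minima at the two ends of the path at B3LYP-D3(BJ)/def2-SVP in the gas phase that comes to -42.2 kcal/mol.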